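In `C[CH2:7]/[CH:2]=[CH:4]\[CH:5]=[CH:6]/[C:11](c1ccccc1)=[CH2:3]>>C\[CH:7]=[CH:2]/[CH:4]=[CH:5]\[CH:6]=[C:11](\c1ccccc1)[CH3:3]`, one bond has to be made, H7-C3, and one has to be broken, H7-C7. What has to be known before any energy enters? Which atom carries what. C7 bears the methyl group and H7, C3 is the methylene end of the chain, and C11 carries the phenyl group. Between C7 and C3 lie C2, C4, C5, C6 and C11. The hydrogen has to get from one end of this chain to the other, and the drawn double bonds have to change places with it. C2-C4 drops to a single bond, C5-C6 drops to a single bond and C11-C3 drops to a single bond. C7-C2 rises to a double bond, C4-C5 rises to a double bond and C6-C11 rises to a double bond. The step drawn here, read from left to right, is a [1,7]-sigmatropic hydrogen shift.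

The saddle point and the minima on both sides were optimised at B3LYP-D3(BJ)/def2-SVP, and each other level below is a single point on those geometries. Three questions stay open. How high is the barrier? How large is the reaction energy? And how large is the shift from one level to another? One convention is needed: what follows is electronic energy at B3LYP-D3(BJ)/def2-SVP in the gas phase wherever nothing else is named, with each barrier counted from the reactant at its lowest located minimum.

The passage of the hydrogen from C7 to C3 is what has to be paid for, and the calculation arrives at a barrier in electronic energy above the reactant at its lowest located minimum at B3LYP-D3(BJ)/def2-SVP in the gas phase that comes to 18.0 kcal/mol. This is a barrier at one level, so what do the other two levels say on those geometries? One single point brings a barrier in electronic energy above the reactant at its lowest located minimum at B3LYP/6-31G(d)//B3LYP-D3(BJ)/def2-SVP in the gas phase that comes to 22.5 kcal/mol. The other brings a barrier in electronic energy above the reactant at its lowest located minimum at PBE0-D3(BJ)/def2-TZVP//B3LYP-D3(BJ)/def2-SVP in the gas phase that comes to 17.9 kcal/mol.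

Now the two ends of the path. How much energy does the step release? Between the two sides stands a reaction energy in electronic energy between the separate, relaxed molecules of the two sides at B3LYP-D3(BJ)/def2-SVP in the gas phase that comes to -6.5 kcal/mol. The single point taken up next brings a reaction energy in electronic energy between the separate, relaxed molecules of the two sides at B3LYP/6-31G(d)//B3LYP-D3(BJ)/def2-SVP in the gas phase that comes to -7.7 kcal/mol. The remaining one brings a reaction energy in electronic energy between the separate, relaxed molecules of the two sides at PBE0-D3(BJ)/def2-TZVP//B3LYP-D3(BJ)/def2-SVP in the gas phase that comes to -6.5 kcal/mol.

One check is left for the barrier: how large is each shift, counted against the level at which the geometries were found? Taking the single points in the same order, in electronic energy in the gas phase, the change from B3LYP-D3(BJ)/def2-SVP to B3LYP/6-31G(d)//B3LYP-D3(BJ)/def2-SVP raises the barrier, counted from the reactant at its lowest located minimum, by 4.5 kcal/mol. And for the remaining one, in electronic energy in the gas phase, the change from B3LYP-D3(BJ)/def2-SVP to PBE0-D3(BJ)/def2-TZVP//B3LYP-D3(BJ)/def2-SVP moves the barrier, counted from the reactant at its lowest located minimum, by 0.1 kcal/mol, which counts as about the same.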